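Two bonds have to be made in `C/[N+:6]([CH2-:3])=[CH:5]/C.CC(C)[C:4]#[C:8]C>>CC(C)[C:4]1=[C:8](C)[C@H:5](C)[N:6](C)[CH2:3]1`: C5-C8 and C3-C4. Nothing breaks outright: C5-N6 drops to a single bond, and C8-C4 goes from a triple to a double bond. In `[CH2-:3]/[N+:6](C)=[CH:5]\C`, N6 carries the formal positive charge and a methyl group, and it is double-bonded to C5, which holds a methyl group and one hydrogen. C3 is the methylene end on N6, with the formal negative charge. In `C[C:8]#[C:4]C(C)C`, C4 and C8 share the triple bond; C4 holds the isopropyl group and C8 a methyl group. Joining C5 to C8 and C3 to C4 gives `C[C:8]1=[C:4](C(C)C)[CH2:3][N:6](C)[C@H:5]1C`, with a ring of five atoms: C3, C4, C8, C5 and N6. In that ring the isopropyl group on C4 stands next to C3, the methyl group on C8 stands next to C5, and N6 keeps its methyl group, with the formal charges gone.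

As drawn, from left to right, this step is a 1,3-dipolar cycloaddition of an azomethine ylide to an alkyne.

Reading these two partners as a synthetic chemist, I want three answers: how high the climb is, where the top sits, and whether the two new bonds form side by side. For every number from here on, what follows is electronic energy at B3LYP-D3(BJ)/def2-SVP in the gas phase, with each barrier counted from the complex of the two partners, wherever nothing else is named. For the bonds, charges are IAO charges and bond orders are Wiberg bond orders in the IAO basis.

Take the distances C5-C8 and C3-C4: the point at 3% of the stretch of the path in which the bonds change has an electronic energy at B3LYP-D3(BJ)/def2-SVP in the gas phase of 4.7 kcal/mol above the complex of the two partners, with 2.80 Å for C5-C8 (bond order 0.06), 2.81 Å for C3-C4 (0.07).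

How high is the climb from the complex of the two partners? The calculation gives an 8.0 kcal/mol barrier at B3LYP-D3(BJ)/def2-SVP in the gas phase, in electronic energy, above the complex of the two partners. Beside it stands a 9.4 kcal/mol barrier at ωB97M-V/def2-TZVP//B3LYP-D3(BJ)/def2-SVP in the gas phase, in electronic energy, above the complex of the two partners.

Where does the transition state lie? The transition state lies at 31% of the stretch of the path in which the bonds change. How far have the two new bonds come at that point? The two forming bonds have made 22% of their change in bond order at the transition state, on average: by that measure (under 40% early, over 60% late) it is early; where it lies on the way, in per cent of the stretch, is another measure.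

Do C5-C8 and C3-C4 form one after the other, or side by side? Along the path C3-C4 and C5-C8 change together. At what point on the path does each new bond pass the midpoint of its change? C5-C8 reaches half of its change at 53% of the stretch of the path in which the bonds change, and C3-C4 reaches half of its change at 52% of that stretch. The path has a single stage.

Back to the distances C5-C8 and C3-C4: the point at 96% of the stretch of the path in which the bonds change has an electronic energy at B3LYP-D3(BJ)/def2-SVP in the gas phase of 52.3 kcal/mol below the complex of the two partners, with 1.63 Å for C5-C8 (bond order 0.93), 1.63 Å for C3-C4 (0.95). From the point at 96% of that stretch the energy has 20.5 kcal/mol yet to fall to the minimum at the product end of the path. For the whole step, the calculation arrives at a reaction energy of -72.8 kcal/mol at B3LYP-D3(BJ)/def2-SVP in the gas phase, in electronic energy, between the minima at the two ends of the path.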